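`C[C@@H]1[CH2:7][C@@H:8]1[C@@H:9](C)[OH:1]`

Student: If a paper quotes a barrier for this fragmentation, how much does that number depend on the level at which it was obtained?

Tutor: Begin with the ring of atoms in which the bonds change. At the saddle point the six reacting atoms O1, H1, H7, C7, C8 and C9 form a ring. To see where they come from, look at the starting alcohol, `C[C@@H]1[CH2:7][C@@H:8]1[C@@H:9](C)[OH:1]`. C9 is the carbinol carbon: it carries O1, whose hydrogen is H1, and it is attached to the cyclopropane carbon C8. The neighbouring ring carbon C7 carries H7.

Now go round the ring bond by bond. O1-H1 breaks, and C7-H7 breaks. The two freed hydrogens meet, and H1-H7 forms, which gives `[H][H]`. C9-C8 breaks, so the side chain leaves the small ring. C9-O1 rises to a double bond, and the departing fragment is the aldehyde `CC=O`. C8-C7 rises to a double bond, and what remains of the carbocycle is `CC1C=C1`. One molecule becomes three in the same step: three bonds are given up and one new bond is made.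

The geometry of this saddle point, and the geometries of the minima on both sides of it, were optimised at B3LYP-D3(BJ)/def2-SVP. Every other level named below is a single point on those structures. Two questions are open. How much does the barrier move when the level changes? And how high is it at each level?

A convention comes before any energy: unless something else is named, an energy here is an electronic energy at B3LYP-D3(BJ)/def2-SVP in the gas phase, and a barrier is counted from the minimum at the reactant end of the path.

Take the shifts in turn, beginning with the level whose name stands closest to the geometry's own. The calculation gives that going from B3LYP-D3(BJ)/def2-SVP to B3LYP/def2-SVP//B3LYP-D3(BJ)/def2-SVP, in electronic energy in the gas phase, raises the barrier, counted from the minimum at the reactant end of the path, by 1.8 kcal/mol. Next comes a level with another name for both parts, where going from B3LYP-D3(BJ)/def2-SVP to M06-2X/def2-TZVP//B3LYP-D3(BJ)/def2-SVP, in electronic energy in the gas phase, raises the barrier, counted from the minimum at the reactant end of the path, by 7.9 kcal/mol. For the last of the three, going from B3LYP-D3(BJ)/def2-SVP to ωB97M-V/def2-TZVP//B3LYP-D3(BJ)/def2-SVP, in electronic energy in the gas phase, raises the barrier, counted from the minimum at the reactant end of the path, by 8.4 kcal/mol.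

With the shifts in hand, turn to the heights themselves, in the same order of levels. According to the calculation, on the geometries optimised at B3LYP-D3(BJ)/def2-SVP, the saddle point's and those of the minima on both sides, the barrier in electronic energy above the minimum at the reactant end of the path in the gas phase comes to 97.8 kcal/mol at B3LYP-D3(BJ)/def2-SVP, 99.6 kcal/mol at B3LYP/def2-SVP, 105.7 kcal/mol at M06-2X/def2-TZVP and 106.2 kcal/mol at ωB97M-V/def2-TZVP.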